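Student: In this fragmentation, which nitrogen, among those of the amidine group and the hydrazine chain, changes its charge most on the way to the transition state?

Tutor: Here is the reaction as drawn: `[H]/[N:6]=[CH:4]/[N:1](C)[N:7](N(C)O)[NH2:5]>>C/[N:1]=[CH:4]/[NH2:6].[H]/[N:5]=[N:7]\N(C)O`. The reactant is a chain in which a formamidine unit is joined through its methyl-bearing nitrogen to a central nitrogen that also holds an amino group and a methylated hydroxylamino group. N6-H5 forms, while N5-H5 and N7-N1 break, which leaves an amidine and a diazene. The reacting atoms form a ring of six atoms at the transition state. In the calculation, where the path ends, the product molecules lie side by side in one complex.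

Reactant end of the path, transition state, product end: in that order, the named atoms' IAO charges, at B3LYP-D3(BJ)/def2-SVP, in e: H5 0.26, 0.28, 0.27; N5 -0.44, -0.35, -0.33; N7 0.04, 0.05, 0.00; N1 -0.13, -0.33, -0.38; C4 0.12, 0.13, 0.13; N6 -0.50, -0.57, -0.48.

N1 is the nitrogen that carries the methyl group and sits between the amidine carbon C4 and the central nitrogen N7, and the largest shift toward negative charge among the named atoms on the way to the transition state is N1's: 0.20 e. Most of the shift in charge on the named atoms is done by the transition state.

Once more in the order reactant end of the path, transition state, product end, the bonds that change have these Wiberg orders (IAO basis, at B3LYP-D3(BJ)/def2-SVP): N6-H5 0.01, 0.17, 0.85; N5-H5 0.90, 0.73, 0.05; N7-N1 0.95, 0.41, 0.00; N7-N5 1.03, 1.29, 1.83; C4-N1 1.15, 1.40, 1.76; N6-C4 1.83, 1.61, 1.22.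

N7-N1 is the link between the amidine unit and the hydrazine chain, N6-H5 the new bond from the imine nitrogen to the hydrogen of the amino group; at the transition state N7-N1, which breaks, has gone through 57% of its change in bond order, the most among the bonds that form or break, and N6-H5, which forms, through 18%, the least. The synchronicity at the transition state is 0.60: it is counted only over the bonds that form or break (N6-H5, N5-H5 and N7-N1), not over those that only change their order, and 1 would mean that all of them have gone through the same share of their change in bond order. Added up over the changing bonds that end at one atom, the Wiberg orders at the reactant end of the path, at the transition state and at the product end come to: N1 (N7-N1 and C4-N1): 2.10, 1.81, 1.76, at the transition state neither lowest nor highest by as much as 0.10.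

For this transfer of H5 with cleavage of the chain, the calculation gives a barrier in electronic energy above the minimum at the reactant end of the path at ωB97M-V/def2-TZVP//B3LYP-D3(BJ)/def2-SVP in the gas phase that comes to 23.9 kcal/mol.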